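Groups first, as drawn in `F[B-:2](F)([CH2:1][CH:6]=[CH2:8])[N+:9](Cc1ccc(Br)cc1)=[CH2:5]>>F[B:2](F)[N:9](Cc1ccc(Br)cc1)[CH2:5][CH2:8][CH:6]=[CH2:1]`. On the left, B2 carries two fluorines, the allyl chain through C1, and N9, four neighbours in all, and it bears the formal minus charge. N9 bears the formal plus charge, holds a para-bromobenzyl group, and is double-bonded to C5, a bare methylene end. Along the allyl chain, C1 is the methylene attached to boron, C6 bears one hydrogen, and C8 is the terminal methylene, with the double bond between C6 and C8.

The step drawn here, read from left to right, is a transfer of the allyl group from boron to the imine carbon within the adduct of an allylborane with an imine, over a ring of six, giving an aminoborane.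

Now the bonds, for my own reference. C8-C5 forms, joining the terminal carbon of the allyl chain to the imine carbon. C1-B2 breaks, and the chain comes away from boron. C8-C6 drops to a single bond. C6-C1 rises to a double bond. N9-C5 drops to a single bond. At the saddle point the six atoms B2, C1, C6, C8, C5 and N9 form a ring, a chair.

New in the product: N9 carries a butenyl chain through C5, and C5 now bears N9, C8 and two hydrogens. B2 has three neighbours, the two fluorines and N9, and B2 and N9 carry no formal charge. C1 is now the terminal methylene of the alkene.

The geometries come from B3LYP-D3(BJ)/def2-SVP; the barriers, electronic energies in the gas phase, count from the reactant at its lowest located minimum. +1.6 kcal/mol: by so much this step's barrier moves from B3LYP-D3(BJ)/def2-SVP, 5.6 kcal/mol, to B3LYP-D3(BJ)/def2-TZVP, 7.2 kcal/mol. Computed alike, 192 steps of its class show a median move of +1.4 kcal/mol; eight of ten of those steps lie between +1.0 kcal/mol and +1.9 kcal/mol: this step lies inside that span. The rule to carry over to a next step of this class computed alike: barrier at B3LYP-D3(BJ)/def2-SVP plus the class's median gives the barrier at B3LYP-D3(BJ)/def2-TZVP, within 0.5 kcal/mol for eight of ten or more of the steps counted. With no median added, this step's two barriers, 5.6 kcal/mol and 7.2 kcal/mol, are 1.6 kcal/mol apart; once the median is added the distance is 0.2 kcal/mol (the sum: 7.0 kcal/mol): within the allowance. This step is itself among the 192 steps counted.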